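Before any energy, I look at what is attached where in `CCOC(=O)[C:9]#[N+:3][O-:5].C[C:1]#[C:7]Br>>CCOC(=O)[c:9]1[n:3][o:5][c:7](Br)[c:1]1C`. On the left partner, the ester group sits directly on C9, and C9 is triple-bonded to N3. N3 carries the formal plus charge and is joined to O5, which carries the formal minus charge. On the other partner, C1 and C7 are the two alkyne carbons: a methyl group sits on C1 and a bromine sits on C7. In the product, each group is still on its own carbon, and the formal charges are gone. Two bonds must form, C9-C1 and O5-C7. C9-N3 and C1-C7 are drawn as triple bonds on the left and as ring bonds on the right.

As drawn, from left to right, this step is a 1,3-dipolar cycloaddition of a nitrile oxide to an alkyne.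

The saddle point and the minima on both sides were optimised at B3LYP-D3(BJ)/def2-SVP. At the saddle point, the reacting atoms form a ring of five atoms. Every other level here is a single point on those geometries. That leaves three plain questions for anyone planning this step. How high is the barrier? How much energy separates the two sides? And how far do those two numbers differ from level to level?

Unless something else is named, an energy here is an electronic energy at B3LYP-D3(BJ)/def2-SVP in the gas phase and a barrier is counted from the separated molecules. For the two partners coming together, the calculation finds a barrier of 12.7 kcal/mol above the separated molecules, in electronic energy at B3LYP-D3(BJ)/def2-SVP in the gas phase. The energy balance of the whole step comes out as a reaction energy of -84.0 kcal/mol between the separate, relaxed molecules of the two sides, in electronic energy at B3LYP-D3(BJ)/def2-SVP in the gas phase.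

Now for the other levels, taken one name at a time: the first single point yields a barrier of 17.0 kcal/mol above the separated molecules, in electronic energy at B3LYP/6-31G(d)//B3LYP-D3(BJ)/def2-SVP in the gas phase. From B3LYP-D3(BJ)/def2-SVP to B3LYP/6-31G(d)//B3LYP-D3(BJ)/def2-SVP the barrier, counted from the separated molecules, rises by 4.3 kcal/mol; both barriers are in electronic energy in the gas phase. For the whole step, the balance is a reaction energy of -81.9 kcal/mol between the separate, relaxed molecules of the two sides, in electronic energy at B3LYP/6-31G(d)//B3LYP-D3(BJ)/def2-SVP in the gas phase.

Next, a different functional on the same basis set places the saddle point at a barrier of 15.9 kcal/mol above the separated molecules, in electronic energy at M06-2X/6-31G(d)//B3LYP-D3(BJ)/def2-SVP in the gas phase. From B3LYP-D3(BJ)/def2-SVP to M06-2X/6-31G(d)//B3LYP-D3(BJ)/def2-SVP the barrier, counted from the separated molecules, rises by 3.2 kcal/mol; both barriers are in electronic energy in the gas phase. The two sides of the reaction are separated by a reaction energy of -93.0 kcal/mol between the separate, relaxed molecules of the two sides, in electronic energy at M06-2X/6-31G(d)//B3LYP-D3(BJ)/def2-SVP in the gas phase.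

The last single point brings both another functional and another basis set: for the two ends of the step, it has a reaction energy of -89.0 kcal/mol between the separate, relaxed molecules of the two sides, in electronic energy at ωB97M-V/def2-TZVP//B3LYP-D3(BJ)/def2-SVP in the gas phase. For the saddle point, the calculation has a barrier of 17.0 kcal/mol above the separated molecules, in electronic energy at ωB97M-V/def2-TZVP//B3LYP-D3(BJ)/def2-SVP in the gas phase. From B3LYP-D3(BJ)/def2-SVP to ωB97M-V/def2-TZVP//B3LYP-D3(BJ)/def2-SVP the barrier, counted from the separated molecules, rises by 4.3 kcal/mol; both barriers are in electronic energy in the gas phase.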